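What happens, bond by bond, when this enol meets this ketenimine, and how hard is the step?

A good habit is to read the drawing before any number, so let us begin there: `N=[C:9]=[CH:1][CH:2]=[CH2:6].C=[CH:7]O>>[H]/N=[C:9](/[CH:1]=[CH:2]\[CH3:6])[C:7](=C)O`.

Take the left side. In `[CH2:6]=[CH:2][CH:1]=[C:9]=N` C9 carries the nitrogen on one side and C1 on the other, with a double bond to each. C9 is the middle carbon of a cumulated pair. C1 is joined by a single bond to C2, and C2 holds the methylene end C6 by a double bond. In `C=[CH:7]O` C7 carries the hydroxyl group and H7, and a double bond ties it to a methylene carbon. H7 and the hydroxyl group thus sit on the very carbon that will bond to C9.

Now the right side. In the product `[H]/N=[C:9](/[CH:1]=[CH:2]\[CH3:6])[C:7](=C)O` C7 and C9 are joined, and the former H7 sits on C6, which has become a methyl end. Two bonds form, C7-C9 and C6-H7, and one breaks, C7-H7. The chain changes as well: C9-C1 drops to a single bond, C1-C2 rises to a double bond, and C6-C2 drops to a single bond. The hydroxyl group and the methylene carbon stay on C7, and the nitrogen stays on C9. At the transition state the reacting atoms form a ring of six atoms: H7, C7, C9, C1, C2 and C6.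

Before any number, here is how a forecaster would reason from the structures alone. The forecaster reasoned that H7 would leave an alkene carbon, where a carbon-hydrogen bond should be strong and poorly polarised. It expected the cleavage of that bond to be the costly part of the step. It reasoned that C7 would be the less activated carbon of the enol, since the methylene terminus should be the natural nucleophilic site. The forecaster concluded that both points should make the barrier high. It expected the imine and the conjugated chain of the product to give a drive that would help but would not make the hydrogen shift easy. It expected the C7-C9 bond to develop first and the hydrogen to move from C7 to C6 only then. The single transition state should stand late on the path, and the path should show two stages within one barrier.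

Now to the calculation, starting with its terms. What follows is electronic energy at B3LYP-D3(BJ)/def2-SVP in the gas phase wherever nothing else is named, with each barrier counted from the complex of the two partners. The bond orders are of Wiberg's kind, in the IAO basis.

Keep your eye on the three bonds that the ring makes and breaks, C6-H7, C7-C9 and C7-H7, and stop at a point on the way up. At 25% of the stretch of the path in which the bonds change the electronic energy at B3LYP-D3(BJ)/def2-SVP in the gas phase is 31.0 kcal/mol above the complex of the two partners, with C6-H7 at 1.76 Å (bond order 0.10), C7-C9 at 2.20 Å (0.16), C7-H7 at 1.12 Å (0.80).

The next thing to ask is where the top of the climb stands on this stretch. The transition state lies at 49% of the stretch of the path in which the bonds change.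

How high is that top? The climb comes out as a 41.0 kcal/mol barrier in electronic energy above the complex of the two partners at B3LYP-D3(BJ)/def2-SVP in the gas phase. Beside it stands a 47.4 kcal/mol barrier in electronic energy above the complex of the two partners at ωB97M-V/def2-TZVP//B3LYP-D3(BJ)/def2-SVP in the gas phase. The blind forecast of 37.0 kcal/mol for the barrier in electronic energy above the complex of the two partners at B3LYP-D3(BJ)/def2-SVP in the gas phase was 4.0 kcal/mol too low. For the position of the saddle point, the blind forecast that the transition state would be late does not hold: judged by how far the bond changes have come, the transition state is early.

Do the bonds change together or one after the other? Take each bond at the middle of its own change. C6-H7 reaches half of its change at 55% of the stretch of the path in which the bonds change; C7-C9 reaches half of its change at 52% of that stretch; C7-H7 reaches half of its change at 53% of that stretch. The blind forecast that the path would run in two stages does not hold: along the path the bonds change in one stage. As to the sequence, the forecast that C7-C9 would change before C7-H7 along the path stays open: the calculation does not settle it.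

Past the saddle point, look again at the same three bonds, C6-H7, C7-C9 and C7-H7. At 98% of the stretch of the path in which the bonds change the electronic energy at B3LYP-D3(BJ)/def2-SVP in the gas phase is 6.7 kcal/mol below the complex of the two partners, with C6-H7 at 1.09 Å (bond order 0.91), C7-C9 at 1.67 Å (0.90), C7-H7 at 2.01 Å (0.03).

At 98% of that stretch the path is not yet at its end: the energy there lies 21.9 kcal/mol above the minimum at the product end of the path. The calculation gives a reaction energy of -28.6 kcal/mol in electronic energy between the minima at the two ends of the path at B3LYP-D3(BJ)/def2-SVP in the gas phase.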